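`C1N[C@H]1[C@H:3]1C[NH:8]1`

The bond to be made is N8-H3 and the bond to be broken is C3-H3, in the reaction `C1N[C@H]1[C@H:3]1C[NH:8]1>>C1N[C@H]1[C-:3]1C[NH2+:8]1`. In this step, as in every member of its class, a hydrogen-nitrogen bond forms and a carbon-hydrogen bond breaks; the members are steps that start from one molecule, all from two public data sets and recomputed here. Membership goes by the changing bonds and by which of them share an atom, not by what else the molecule bears; the largest member has 9 non-hydrogen atoms. The starting molecule is two small saturated rings joined by one carbon-carbon bond. Each ring has three members: two carbons and one nitrogen. C3 and N8 belong to the same ring and are bonded directly to each other, and the third member of that ring is a methylene carbon. C3 is bonded to four atoms: N8, the methylene carbon, H3 and a carbon of the neighbouring ring, and that last bond is the link between the two rings. The drawing gives C3 a defined configuration. N8 is bonded to C3, to the methylene carbon and to one hydrogen of its own, and it carries no formal charge. In the product N8 bears two hydrogens, the former H3 and the one it had from the start, and a formal positive charge. C3 bears no hydrogen, a formal negative charge and no configuration mark in the drawing. The two formal charges cancel, and the product is a neutral molecule with opposite charges on two bonded atoms. One level throughout, B3LYP-D3(BJ)/def2-SVP, gas phase, geometries and harmonic frequencies included; in this class one molecule passes through the saddle point; each barrier is taken from the minimum at the reactant end of the path. The zero-point energy is the vibrational energy left at absolute zero; the saddle point's share less the starting point's is added to the electronic barrier. This step's barrier is 65.1 kcal/mol in electronic energy and 61.6 kcal/mol with zero-point energy: a correction of -3.5 kcal/mol. 197 steps counted for the class: a median correction of -3.7 kcal/mol, four in five between -4.3 kcal/mol and -3.2 kcal/mol; this step's correction lies inside that range. Taking 3.7 kcal/mol off the electronic barrier of each of these steps gave the one with zero-point energy to within 0.6 kcal/mol in at least four cases in five: the margin to keep. For this step the median correction gives 61.4 kcal/mol, the computed barrier 61.6 kcal/mol: a gap of 0.2 kcal/mol, inside the margin.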